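`[H]/N=N\[N:2]=[CH2:3].C[CH:6](C)[CH2:7][NH2:8]`

Two methyl groups and one hydrogen sit on C6, and its neighbour C7 is a methylene carbon bearing the amino nitrogen N8. In the other molecule a methylene carbon, C3, is double-bonded to N2, and N2 carries a further nitrogen, double-bonded in turn to a terminal nitrogen with its hydrogen. The reaction as drawn is `[H]/N=N\[N:2]=[CH2:3].C[CH:6](C)[CH2:7][NH2:8]>>[H]/N=N\[NH:2][CH2:3][CH:6](C)C.[NH:8]=[CH2:7]`. In this step, as in every member of its class, a carbon-carbon bond forms, a hydrogen-nitrogen bond forms, a carbon-carbon bond breaks, a hydrogen-nitrogen bond breaks, a carbon-nitrogen single bond becomes a double bond and a carbon-nitrogen double bond becomes a single bond; the members are steps that start from two molecules, all from a public data set and recomputed here. In the steps of one class the same bonds change and the same ones share an atom; the members have at most 10 non-hydrogen atoms.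

What is each molecule? `[H]/N=N\N=C` is an open chain of three nitrogens and one carbon. `C[CH:6](C)[CH2:7][NH2:8]` is a primary amine with four carbons on a branched skeleton, and H8 is one of the two hydrogens on its nitrogen N8.

Which bonds change, and between which atoms? Two bonds form and two break. Between the carbons, C6-C3 forms and C6-C7 breaks. Around the hydrogen, N8-H8 breaks and H8-N2 forms. C7-N8 rises to a double bond, and C3-N2 drops to a single bond. At the saddle point the reacting atoms N2, C3, C6, C7, N8 and H8 form a ring of six atoms.

What is new on the right? In `[H]/N=N\[NH:2][CH2:3][CH:6](C)C`, N2 now bears the former H8, and C3 now bears C6 with its two methyl groups. C7 and N8 stand apart as `[NH:8]=[CH2:7]`, and N8 now bears one hydrogen.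

One level throughout, B3LYP-D3(BJ)/def2-SVP, gas phase, geometries and harmonic frequencies included; in this class two molecules meet at the saddle point; each barrier is taken from the separated molecules. To the electronic barrier is added the change in zero-point energy, the energy that a molecule's vibrations keep even at absolute zero. This step's barrier goes from 63.5 kcal/mol in electronic energy to 62.6 kcal/mol with zero-point energy: by -0.9 kcal/mol. Four in five of 91 counted steps of the class show a correction from -3.0 kcal/mol to -0.1 kcal/mol, median -1.6 kcal/mol; this step's correction lies inside that range. A margin of 1.5 kcal/mol around the electronic barrier less 1.6 kcal/mol took in at least four in five of these steps: keep it for a further step. Here: 61.9 kcal/mol with the median correction, 62.6 kcal/mol by the calculation: 0.7 kcal/mol apart, inside the margin. With the geometries unchanged, a better level, ωB97M-V/def2-TZVP, gives this step an electronic barrier of 76.3 kcal/mol.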